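`C1CC1/[CH:5]=[CH:3]/[CH:8]=[CH2:7].C[N:9]=[O:2]>>C[N:9]1[C@@H:5](C2CC2)[CH:3]=[CH:8][CH2:7][O:2]1`

`[CH2:5]=[CH:3][CH:8]=[CH2:7].C[N:9]=[O:2]>>C[N:9]1[CH2:5][CH:3]=[CH:8][CH2:7][O:2]1`

One class holds both reactions shown: taken from left to right as drawn, either one is a hetero-Diels-Alder reaction of a diene with a heterodienophile.

The single change between the two structures stands on C5: the cyclopropyl member carries a cyclopropyl group there, and the hydrogen member carries a hydrogen atom. The left-hand side of each reaction holds two molecules. One is the diene, the carbon chain C5, C3, C8, C7 with double bonds at C5-C3 and C8-C7. The other, common to both members, is a nitroso compound with a methyl group on N9 and a double bond between N9 and O2. The right-hand side of each reaction holds one molecule, a six-membered ring of N9, C5, C3, C8, C7 and O2. Two bonds are new there: C5-N9 and C7-O2. C5-C3, C8-C7 and N9-O2 each drop to a single bond, and C3-C8 rises to a double bond. On the left-hand side, the cyclopropyl group sits on C5, a terminal carbon of the diene. On the right-hand side, it sits on that same atom, now a ring carbon bonded to N9 and C3. The group thus stands directly on an atom whose bonds change, on both sides. As drawn, C5 of the cyclopropyl member's product is a stereocentre, and C5 of the hydrogen member's product is a methylene carbon.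

Structures are not part of the comparison: reactants and products are those optimised at B3LYP-D3(BJ)/def2-SVP for both levels; either member's reaction energy is a difference between the separate, relaxed molecules of the two sides: right-hand side less left-hand side; lower means more negative or less positive, and a lower member is named only where the two differ by more than 1.0 kcal/mol; the reaction energies compared are electronic ones, for the gas phase.

For the reaction energy at B3LYP-D3(BJ)/def2-SVP the calculation returns -31.7 kcal/mol for the cyclopropyl member and -36.1 kcal/mol for the hydrogen member; the two differ by 4.4 kcal/mol, with the hydrogen member the lower.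

At B3LYP-D3(BJ)/def2-TZVP, -22.8 kcal/mol is computed as the reaction energy of the cyclopropyl member, -28.9 kcal/mol as that of the hydrogen member; the hydrogen member's reaction energy is the lower of the two, by 6.1 kcal/mol.

The difference, the hydrogen member's reaction energy less the cyclopropyl member's, is itself a reaction energy: that of a formal exchange, the hydrogen member's reaction run forwards and the cyclopropyl member's run backwards.

Between B3LYP-D3(BJ)/def2-SVP and B3LYP-D3(BJ)/def2-TZVP the shifts in reaction energy are +8.9 kcal/mol for the cyclopropyl member, +7.2 kcal/mol for the hydrogen member; that takes the difference from -4.4 kcal/mol to -6.1 kcal/mol: a change of 1.7 kcal/mol.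

The count for this class covers 527 pairs built from 530 reactions: a reaction energy shifts by 6.7 kcal/mol in the median, a difference by 0.4 kcal/mol (sizes only); eight in ten differences change by 1.0 kcal/mol at most; a lower member can be named at B3LYP-D3(BJ)/def2-SVP in 381 pairs: at B3LYP-D3(BJ)/def2-TZVP the same member is lower in 360, the other in 2, and the call is too close in 19; this pair is part of that count.

Given a further pair from this class, take the difference at B3LYP-D3(BJ)/def2-TZVP to be its value at B3LYP-D3(BJ)/def2-SVP: within 1.0 kcal/mol of that value eight times out of ten; the lower member stays the lower in 360 of 381 pairs that can be ranked; for a single reaction energy the median shift is 6.7 kcal/mol, two times the difference's 0.4 kcal/mol or more; the counts compare one setting with the other and give no verdict on either level.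

This pair's own difference changes by 1.7 kcal/mol between the two settings, outside the rule's 1.0 kcal/mol; at B3LYP-D3(BJ)/def2-SVP as at B3LYP-D3(BJ)/def2-TZVP, the lower reaction energy belongs to the hydrogen member.

How often such an estimate holds was counted on some computed cases of the class; for further cases it may hold less often.

On the same geometries the more reliable ωB97M-V/def2-TZVP gives reaction energies of -30.6 kcal/mol for the cyclopropyl member and -35.2 kcal/mol for the hydrogen member.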